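`C1CC1[N+:1](=[CH2:7])[O-:2].CN(C)C(=O)[C:6]#[N:5]`

A cyclopropyl group sits on N1 and a dimethylamide group sits on C6 in the reaction as drawn, `C1CC1[N+:1](=[CH2:7])[O-:2].CN(C)C(=O)[C:6]#[N:5]>>CN(C)C(=O)[C:6]1=[N:5][CH2:7][N:1](C2CC2)[O:2]1`. As drawn, from left to right, this step is a 1,3-dipolar cycloaddition of a nitrone to a nitrile. The nitrone offers a chain of three atoms, C7, N1 and O2. C7 is a methylene end with two hydrogens and a double bond to N1. N1 carries the formal positive charge and is also bonded to O2, which carries the formal negative charge and has no further substituent. The cyclopropyl group is a three-membered carbon ring joined to N1 through one of its carbons, and none of its own bonds changes in this step. The nitrile offers two atoms, C6 and N5, joined by a triple bond, and neither bears a formal charge. N5 is the end of the molecule and has no substituent. C6 is bonded to the carbonyl carbon of the dimethylamide group, whose nitrogen bears two methyl groups; this group stays intact as drawn. Two bonds form, and each joins an end of the nitrone to an atom of the nitrile. C7-N5 forms between the methylene carbon and the nitrile nitrogen. O2-C6 forms between the negatively charged oxygen and the nitrile carbon. C7-N1 drops to a single bond. N5-C6 changes from a triple bond to a double bond. No bond breaks in the drawn step. At the saddle point the reacting atoms form a ring of five atoms. The product `CN(C)C(=O)[C:6]1=[N:5][CH2:7][N:1](C2CC2)[O:2]1` holds a new five-membered ring, closed by the two new bonds, and it has no formal charges: N1 is now a neutral nitrogen bearing the cyclopropyl group, C7 is a methylene link between two nitrogens, and C6 bears O2 and the dimethylamide group. Counted from the separated molecules; in this class two molecules meet at the saddle point; all at B3LYP-D3(BJ)/def2-SVP, geometries and harmonic frequencies too, as ideal gases at 298.15 K and 1 atm each. A Gibbs free energy of activation adds to the electronic barrier the changes in zero-point energy, thermal enthalpy and, times minus the temperature, entropy. In electronic energy 6.3 kcal/mol, in free energy 20.8 kcal/mol: this reaction's correction comes to +14.5 kcal/mol. The entropy term alone comes to +13.4 kcal/mol: at the saddle point two molecules move as one unit, and free motion has turned into vibration. 49 reactions of the class are counted: their median correction is +14.1 kcal/mol, and four of five run from +13.5 kcal/mol to +14.8 kcal/mol; here it lies inside that range. Adding 14.1 kcal/mol to the electronic barrier of each of these reactions gave the one in free energy to within 0.7 kcal/mol in at least four cases in five: the margin to keep. This reaction's own sum, 20.4 kcal/mol, misses the computed 20.8 kcal/mol by 0.4 kcal/mol: inside the margin.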